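The reaction `O=[CH:6][CH2:9][CH:5]1CC1>>C1C[C:5]1=[CH2:9].O=[CH2:6]` has an aldehyde group at one end of its labelled chain and a cyclopropane ring at the other. C6 is the carbonyl carbon, doubly bonded to oxygen and carrying its own hydrogen. C9 is a methylene group between C6 and C5. C5 is a member of the three-membered ring and carries H5, the hydrogen that moves. Across the arrow stand `[CH2:9]=[C:5]1CC1`, with C5 doubly bonded to C9, and `[CH2:6]=O`, with the former H5 now on C6. The C5-H5 bond breaks, C6-H5 forms, C6-C9 breaks, and C9-C5 rises to a double bond. At the saddle point the reacting atoms form a ring of four atoms.

That saddle point and the minima on both sides were optimised at B3LYP-D3(BJ)/def2-SVP in the gas phase. The other two levels, B3LYP/def2-SVP and M06-2X/def2-TZVP, are single points on those geometries. How high is the barrier of this step at each level? What reaction energy stands beside it? And what is the shift of each single point against the level of the geometries?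

Unless something else is named, an energy here is an electronic energy at B3LYP-D3(BJ)/def2-SVP in the gas phase, and a barrier is counted from the minimum at the reactant end of the path. For this step the calculation finds a barrier of 84.2 kcal/mol in electronic energy above the minimum at the reactant end of the path at B3LYP-D3(BJ)/def2-SVP in the gas phase. The first single point gives a barrier of 84.3 kcal/mol in electronic energy above the minimum at the reactant end of the path at B3LYP/def2-SVP//B3LYP-D3(BJ)/def2-SVP in the gas phase. The second comes to a barrier of 85.6 kcal/mol in electronic energy above the minimum at the reactant end of the path at M06-2X/def2-TZVP//B3LYP-D3(BJ)/def2-SVP in the gas phase.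

The other end of the path holds the two products. For the whole step the calculation reports a reaction energy of 36.7 kcal/mol in electronic energy between the minima at the two ends of the path at B3LYP-D3(BJ)/def2-SVP in the gas phase. Its counterpart from the first single point is a reaction energy of 36.5 kcal/mol in electronic energy between the minima at the two ends of the path at B3LYP/def2-SVP//B3LYP-D3(BJ)/def2-SVP in the gas phase. Its counterpart from the second single point is a reaction energy of 37.4 kcal/mol in electronic energy between the minima at the two ends of the path at M06-2X/def2-TZVP//B3LYP-D3(BJ)/def2-SVP in the gas phase.

What remains is the shift of the barrier, taken one single point at a time. Going from B3LYP-D3(BJ)/def2-SVP to B3LYP/def2-SVP//B3LYP-D3(BJ)/def2-SVP, in electronic energy in the gas phase, moves the barrier, counted from the minimum at the reactant end of the path, by 0.0 kcal/mol, which counts as about the same. For the remaining single point, going from B3LYP-D3(BJ)/def2-SVP to M06-2X/def2-TZVP//B3LYP-D3(BJ)/def2-SVP, in electronic energy in the gas phase, raises the barrier, counted from the minimum at the reactant end of the path, by 1.4 kcal/mol.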